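How high is the barrier for `COC[C@H:6]1[CH:2]=[CH:7][CH2:3][O:1][S@:4]1=O>>COC/[CH:6]=[CH:2]/[CH:7]=[CH2:3].O=[S:4]=[O:1]`, and what does its transition state look like?

Looking at these structures, the forecaster thought that the two bonds to be lost would differ in kind. Let us read the drawing slowly, and then we can return to that thought. As drawn, from left to right, this step is a retro-hetero-Diels-Alder loss of sulfur dioxide from a sultine to a diene. The ring holds six atoms: S4, O1, C3, C7, C2 and C6. The methoxymethyl group stands on C6, and S4 carries a second oxygen outside the ring. C6-S4 and C3-O1 break. C2-C7 drops to a single bond, while C6-C2 and C7-C3 each rise to a double bond. O1-S4 rises to a double bond, and the sulfur leaves with both of its oxygens as sulfur dioxide.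

Now back to the forecaster, who had only this drawing to go on. The forecaster pictured C6-S4 as long and polarizable. It reasoned, mistakenly, that the lone pair on the sulfur would be well set up to join the pi system of sulfur dioxide, where that lone pair in fact lies in the plane of the molecule, outside the pi system. The forecaster judged C3-O1 to be shorter and stiffer. It expected C6-S4 to be stretched strongly at the transition state, and it expected C3-O1 to be stretched proportionally less.

The barrier came from a different line of thought. The forecaster argued that the ring would lie high in energy relative to the diene and sulfur dioxide. It reasoned that a free small molecule and a conjugated diene would give the split its driving force, and it inferred the size of the electronic barrier from that. The forecaster concluded that the transition state would be central, since both bonds should be stretched substantially and the shift of the pi bonds should be underway.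

Now we can turn to the calculation, taking your first question first. In the calculation, unless something else is named, an energy here is an electronic energy at ωB97M-V/def2-TZVP on geometries from B3LYP-D3(BJ)/def2-SVP in the gas phase, and a barrier is counted from the reactant at its lowest located minimum. For this ring the computed result is a barrier in electronic energy above the reactant at its lowest located minimum at ωB97M-V/def2-TZVP//B3LYP-D3(BJ)/def2-SVP in the gas phase that comes to 26.7 kcal/mol. The blind forecast of 27.0 kcal/mol for the barrier in electronic energy above the reactant at its lowest located minimum at ωB97M-V/def2-TZVP//B3LYP-D3(BJ)/def2-SVP in the gas phase was 0.3 kcal/mol too high, which counts as a hit.

Let us take the geometry one bond at a time. The optimised structures have C6-S4 at 1.88 Å at the reactant end of the path and C6-S4 at 2.30 Å at the transition state. The forecast of 2.55 Å for C6-S4 was 0.25 Å too long. The other breaking bond appears with C3-O1 at 1.43 Å at the reactant end of the path and C3-O1 at 1.95 Å at the transition state. The forecast of 2.05 Å for C3-O1 was 0.10 Å too long, which counts as a hit. The guess that C3-O1 would be stretched proportionally less than C6-S4 does not hold: by these lengths it is stretched more.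

Lengths are one measure, and the bonding itself is another. Bond orders are Wiberg bond orders in the IAO basis and charges are IAO charges, at B3LYP-D3(BJ)/def2-SVP. The bond order of C6-S4 at the transition state, 0.38, and that of C3-O1, 0.41, are about the same. Along the carbon chain the calculation has a C6-C2 bond order of 1.37 at the transition state, a C7-C3 bond order of 1.41 and a C2-C7 bond order of 1.45. The sulfur end of the ring shows an O1-S4 bond order of 1.10.

Next, look at the charges on the four atoms that lose a bond. At C6 the calculation places a charge of -0.24 e on C6 at the reactant end of the path and a charge of -0.19 e on C6 at the transition state. The sulfur has a charge of 1.24 e on S4 at the reactant end of the path and a charge of 1.26 e on S4 at the transition state. The carbon of the other breaking bond has a charge of -0.06 e on C3 at the reactant end of the path and a charge of -0.12 e on C3 at the transition state. Its oxygen partner has a charge of -0.56 e on O1 at the reactant end of the path and a charge of -0.68 e on O1 at the transition state.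

That leaves your second question, the look of the transition state. C6-S4 has made 56% of its change in bond order, and C3-O1 has made 57% of its change in bond order. On average the two breaking bonds stand at 57% of their change in bond order. The step has a synchronicity of 0.99 at the transition state. The path runs in one stage. The blind forecast that the transition state would be central holds: the transition state is central.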